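`C[N+:8](=[CH2:1])[CH2-:3].CO[C:6]#[CH:7]>>CO[C:6]1=[CH:7][CH2:1][N:8](C)[CH2:3]1`

`C[N+:8](=[CH2:1])[CH2-:3].c1csc([C:6]#[CH:7])c1>>C[N:8]1[CH2:1][CH:7]=[C:6](c2cccs2)[CH2:3]1`

Taken from left to right as drawn, the one reaction is a 1,3-dipolar cycloaddition of an azomethine ylide to an alkyne and so is the other.

Same in both: the left-hand side holds the ylide `C[N+:8](=[CH2:1])[CH2-:3]`, with C1 double-bonded to N8, a positive charge on N8 and a negative charge on C3. Its partner is a terminal alkyne, C6 triple-bonded to C7, with a hydrogen on C7. For the methoxy member that partner is `CO[C:6]#[CH:7]`; for the 2-thienyl member it is `c1csc([C:6]#[CH:7])c1`. The right-hand side is one neutral molecule, `CO[C:6]1=[CH:7][CH2:1][N:8](C)[CH2:3]1` for the methoxy member and `C[N:8]1[CH2:1][CH:7]=[C:6](c2cccs2)[CH2:3]1` for the 2-thienyl member, each with a five-membered ring of C1, C7, C6, C3 and N8.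

Bond changes, identical for both members: C1-C7 forms, joining C1 to the hydrogen-bearing alkyne carbon, and C3-C6 forms, joining C3 to the other alkyne carbon. No atom pair bonded on the left is unbonded on the right. C1-N8 drops to a single bond, C7-C6 is a double bond on the right, and the charges on N8 and C3 are gone.

The one changed group is on C6: methoxy, attached through its oxygen, or 2-thienyl, attached through a ring carbon. It stays on C6 on both sides, directly on an atom whose bonds change.

Structures are not part of the comparison: reactants and products are the gas-phase ones in both media; the level B3LYP-D3(BJ)/def2-SVP and electronic energy are common to the four reaction energies; lower means more negative or less positive, and a lower member is named only where the two differ by more than 1.0 kcal/mol; right-hand side less left-hand side, taken between the separate, relaxed molecules of the two sides: that is either member's reaction energy.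

The methoxy member has a reaction energy of -95.9 kcal/mol in the gas phase, the 2-thienyl member one of -87.2 kcal/mol: the methoxy member is lower in reaction energy by 8.7 kcal/mol.

Taken in a conductor-like polarizable continuum model of toluene, the reaction energy is -93.7 kcal/mol in the methoxy member's case and -85.5 kcal/mol in the 2-thienyl member's; the difference comes to 8.2 kcal/mol, and the lower value belongs to the methoxy member.

Subtracting the methoxy member's reaction energy from the 2-thienyl member's gives the energy of a formal exchange: the 2-thienyl member's reaction forwards, the methoxy member's backwards.

On going from the gas phase to the conductor-like model of toluene the reaction energy of the methoxy member shifts by +2.2 kcal/mol, the one of the 2-thienyl member by +1.7 kcal/mol: the difference goes from +8.7 kcal/mol to +8.2 kcal/mol, a change of 0.5 kcal/mol.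

For 545 pairs from 374 reactions of the class, the median shift of a reaction energy is 2.3 kcal/mol in size, the median change of a difference 0.4 kcal/mol; eight in ten differences change by 0.8 kcal/mol or less; a lower member is named in the gas phase in 468 pairs; in the conductor-like model of toluene that member stays lower in 462, gives way in none, and the call is too close in 6; this pair was itself counted.

On a further pair from this class, carry the difference in the gas phase over unchanged; eight times out of ten the difference in the conductor-like model of toluene lies within 0.8 kcal/mol of that; of the 468 ranked pairs the ranking survives in 462; for a single reaction energy the median shift is 2.3 kcal/mol, two times the difference's 0.4 kcal/mol or more; the accuracy of the continuum model is not what these counts test.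

This pair: a change of 0.5 kcal/mol in the difference, within the 0.8 kcal/mol that covers eight pairs in ten; and the methoxy member keeps the lower reaction energy from the gas phase to the conductor-like model of toluene.

How often such an estimate holds was counted on some computed cases of the class; for further cases it may hold less often.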